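What sits on and next to the reacting atoms of `C[N+:2]([CH-:4][C:6](C1CCC1)=[CH2:9])=[CH2:5]>>C[N:2]1[CH:4]=[C:6](C2CCC2)[CH2:9][CH2:5]1`? N2 carries a methyl group, C6 carries a cyclobutyl group, C4 carries one hydrogen, and C5 and C9 are methylene ends.

As drawn, from left to right, this step is a 1,5-electrocyclisation of a C-vinyl azomethine ylide.

What is the molecule on the left? In `[CH2:9]=[C:6]([CH-:4][N+:2](=[CH2:5])C)C1CCC1` the formal charges are positive on N2 and negative on C4, and the molecule as a whole is neutral. N2 is double-bonded to C5 and single-bonded to C4. C4 is single-bonded to C6, and C6 is double-bonded to C9. The five atoms form an open chain with C5 and C9 at its two ends.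

What is the molecule on the right? The product `C[N:2]1[CH:4]=[C:6](C2CCC2)[CH2:9][CH2:5]1` carries no formal charge. Its new ring has five atoms, one nitrogen and four carbons, and it runs N2, C4, C6, C9, C5 and back to N2.

Which bonds change between the two drawings? C5-C9 forms and closes the ring; as drawn, it is the one new bond, and no bond is gone. C4-C6 rises to a double bond. N2-C5 drops to a single bond, and C6-C9 drops to a single bond.

By reaction energy is meant the difference between the reactant and the product, each at its lowest located minimum; electronic energies in the gas phase are used throughout; both levels are run on one set of geometries, from B3LYP-D3(BJ)/def2-SVP. The reaction energy of this step is -39.6 kcal/mol at B3LYP-D3(BJ)/def2-SVP, -36.3 kcal/mol at B3LYP-D3(BJ)/def2-TZVP, a shift of +3.3 kcal/mol. For this class (124 counted steps), the median shift is +2.9 kcal/mol and eight of ten fall between +2.3 kcal/mol and +3.9 kcal/mol; this step, one of those counted, lies inside that span. For a further step in this class, the class's rule gives that step's reaction energy at B3LYP-D3(BJ)/def2-TZVP as the one at B3LYP-D3(BJ)/def2-SVP plus 2.9 kcal/mol, usually to within 1.0 kcal/mol (how far that span reaches from its median); the margin is on the shift between the two levels alone, not on how accurate either level is. This step by the rule: -39.6 kcal/mol plus 2.9 kcal/mol comes to -36.7 kcal/mol, against -36.3 kcal/mol at B3LYP-D3(BJ)/def2-TZVP, a gap of 0.4 kcal/mol, inside the margin.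

How often such an estimate holds was counted on some computed cases of the class; for further cases it may hold less often.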